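I start with what is drawn. The azide is `CC(C)(C)[N:1]=[N+:3]=[N-:5]`. The tert-butyl group sits on N1, N3 is the central nitrogen, and N5 is the bare terminal nitrogen. The alkene is `C/[CH:2]=[CH:6]/CO`. C2 carries a methyl group and C6 carries a hydroxymethyl group. Each alkene carbon also keeps one hydrogen.

N1 and N5 are the two ends of the azide. C2 and C6 are the two ends of the alkene. I see two ways to pair them, and each closes a ring of five atoms. Path 2 pairs N1 with C6 and N5 with C2: `CC(C)(C)[N:1]=[N+:3]=[N-:5].C/[CH:2]=[CH:6]/CO>>CC(C)(C)[N:1]1[N:3]=[N:5][C@H:2](C)[C@H:6]1CO`. Path 1 pairs N1 with C2 and N5 with C6: `CC(C)(C)[N:1]=[N+:3]=[N-:5].C/[CH:2]=[CH:6]/CO>>CC(C)(C)[N:1]1[N:3]=[N:5][C@@H:6](CO)[C@@H:2]1C`. On either path C2-C6 drops to a single bond, and N1-N3 drops to a single bond too. The fork lies in the pairing.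

Which pairing should come with the lower barrier? The forecaster reasoned that both alkene substituents were saturated groups, and it expected the bias to come from small effects. The forecaster reasoned that the occupied orbital of the alkene would meet the empty orbital of the azide, and it reasoned, mistakenly, that the larger lobe of that orbital would sit on N1, when in an azide it sits on the terminal nitrogen, N5. The forecaster expected the methyl group on C2 to push orbital density toward C6, and, having placed that lobe on N1, it expected that push to pair N1 with C6. The tert-butyl group on N1 would prefer methyl as its neighbour over hydroxymethyl, and that would lean weakly toward path 1. The forecaster judged that the electronic bias would outweigh this pull. The forecaster expected that path 2 would have the lower barrier, and it guessed a size for the gap.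

Unless something else is named, barriers are counted from the separated molecules and given in electronic energy, in the gas phase, at ωB97M-V/def2-TZVP//B3LYP-D3(BJ)/def2-SVP. On the ordering of the two paths: the blind forecast that path 2 would have the lower barrier does not hold: the barrier in electronic energy above the separated molecules at ωB97M-V/def2-TZVP//B3LYP-D3(BJ)/def2-SVP in the gas phase on path 2, 21.5 kcal/mol, is higher than that on path 1, 19.9 kcal/mol. The blind forecast of 1.2 kcal/mol for the gap by which path 2 would lie below the other, both barriers taken in electronic energy above the separated molecules at ωB97M-V/def2-TZVP//B3LYP-D3(BJ)/def2-SVP in the gas phase, came out 2.8 kcal/mol too large.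

Now I walk each path up to its saddle point. At the transition state the reacting atoms form a ring of five atoms on either path. I want to know how far the forming bonds have come, and I need a measure for that. By bond order is meant the Wiberg bond order in the IAO basis, at B3LYP-D3(BJ)/def2-SVP.

I take path 1 now. N1-C2 stands at 32% of its change in bond order at the transition state of path 1, and N5-C6 stands at 39% of its change in bond order. Path 2 comes next. N1-C6 stands at 33% of its change in bond order at the transition state of path 2, and N5-C2 stands at 40% of its change in bond order.

I set the two side by side. The two paths are about the same in the mean share of their change in bond order that the two forming bonds have made and the synchronicity, all at the transition state. The transition state is early in both paths.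

Now I state the gap between the two saddle points. Path 1 is favoured over path 2, of the paths computed, and the barrier in electronic energy above the separated molecules at ωB97M-V/def2-TZVP//B3LYP-D3(BJ)/def2-SVP in the gas phase of path 2 lies 1.6 kcal/mol above that of path 1.

Then I go on to the products. Path 1 leads to `C[C@H]1[C@H](CO)N=NN1C(C)(C)C`, and path 2 leads to `C[C@H]1N=NN(C(C)(C)C)[C@@H]1CO`. The reaction energy in electronic energy between the separate, relaxed molecules of the two sides at ωB97M-V/def2-TZVP//B3LYP-D3(BJ)/def2-SVP in the gas phase on path 1, -33.0 kcal/mol, is lower than that on path 2, -30.5 kcal/mol.

One more pair of barriers remains. The barrier in electronic energy above the separated molecules at B3LYP-D3(BJ)/def2-SVP in the gas phase on path 2, 14.5 kcal/mol, is higher than that on path 1, 12.9 kcal/mol.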